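Start with the drawing, which is what I would do at the bench with any new substrate: `CCC[C:7](=[C:3]=[O:5])[C:1](C)=[O:6].[CH:4]#[CH:8]>>CCC[c:7]1[c:3](=[O:5])[cH:8][cH:4][o:6][c:1]1C`. The ketene carbon C3 and the ketone oxygen O6 are the two ends of a chain that runs O6, C1, C7, C3, and acetylene bridges those two ends. C1 carries a methyl group, and C7 carries the propyl group in this member. Two new bonds close the ring, O6-C4 and C3-C8. The other member is `CC(=O)OC[C:7](=[C:3]=[O:5])[C:1](C)=[O:6]`, the same ketene with an acetoxymethyl group on C7 in place of the propyl group. Only that group changes. It sits on an atom that takes no new bond, right next to C3, where one of the new bonds forms.

From the structures one would expect a cycloaddition in which the ketene chain draws electron density from acetylene. The forecaster reasoned that anything draining electrons from that chain should ease the approach. The forecaster expected the propyl group to feed in a little density and to make C3 a little less eager to bond with C8. The forecaster expected the acetoxymethyl group to pull density out of C7 and the ketene end through its ester oxygen. The forecaster concluded that the acetoxymethyl member would have the lower barrier, and it judged that the gap could be pinned to a figure.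

Unless something else is named, an energy here is an electronic energy at ωB97M-V/def2-TZVP on geometries from B3LYP-D3(BJ)/def2-SVP in the gas phase, and a barrier is counted from the separated molecules. Concerning the direction of the change, the blind forecast that the acetoxymethyl member would have the lower barrier holds: the barrier in electronic energy above the separated molecules at ωB97M-V/def2-TZVP//B3LYP-D3(BJ)/def2-SVP in the gas phase for the propyl member, 25.0 kcal/mol, is higher than that for the acetoxymethyl member, 23.7 kcal/mol. The blind forecast of 1.0 kcal/mol for the gap by which the acetoxymethyl member would lie below the other, both barriers taken in electronic energy above the separated molecules at ωB97M-V/def2-TZVP//B3LYP-D3(BJ)/def2-SVP in the gas phase, came out 0.3 kcal/mol too small, which counts as a hit. In the calculation, the barrier in electronic energy above the separated molecules at ωB97M-V/def2-TZVP//B3LYP-D3(BJ)/def2-SVP in the gas phase of the acetoxymethyl member lies 1.3 kcal/mol below that of the propyl member.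

Now to the two transition states themselves. By bond order is meant the Wiberg bond order in the IAO basis, by charge the IAO charge, at B3LYP-D3(BJ)/def2-SVP. The transition state is early in both members. The varied group stands on C7, next to C3. The bond to ask about next is C3-C8. C3-C8 at the transition state of the propyl member, 2.08 Å, is longer than that bond at the transition state of the acetoxymethyl member, 2.01 Å. On C3 itself, the charge on C3 at the transition state of the acetoxymethyl member, 0.46 e, is more positive than that at the transition state of the propyl member, 0.43 e. Within the acetoxymethyl member, at the transition state of the acetoxymethyl member, C3-C8 is further along than O6-C4. Turning to the oxygen end and the acetylene carbons, the two members are about the same in the O6-C4 distance, the charge on O6, the charge on C4 and the charge on C8, all at the transition state. Where the step ends, the reaction energy in electronic energy between the separate, relaxed molecules of the two sides at ωB97M-V/def2-TZVP//B3LYP-D3(BJ)/def2-SVP in the gas phase for the acetoxymethyl member, -57.6 kcal/mol, is higher than that for the propyl member, -59.0 kcal/mol.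

And the C3-C8 distance at the transition state, does it go with the barrier here?

In this pair the lower barrier in electronic energy above the separated molecules at ωB97M-V/def2-TZVP//B3LYP-D3(BJ)/def2-SVP in the gas phase goes with the shorter C3-C8 distance at the transition state.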